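`[cH:10]1[cH:9][n:1][n:4][cH:11][n:3]1.CS/[CH:7]=[CH:8]/C`

Are C9-C8 and C11-C7 the bonds to be made, and does any bond have to be broken, in `[cH:10]1[cH:9][n:1][n:4][cH:11][n:3]1.CS/[CH:7]=[CH:8]/C>>CS[C@@H:7]1[C@H:11]2[N:4]=[N:1][C@H:9]([CH:10]=[N:3]2)[C@H:8]1C`?

The step drawn here, read from left to right, is a Diels-Alder reaction of an azine with an alkene.

Yes, C9-C8 and C11-C7 are the two new bonds, both between carbons, and no bond breaks outright. On the left stands `[cH:10]1[cH:9][n:1][n:4][cH:11][n:3]1`, a six-membered ring of three nitrogens and three carbons, running C10, C9, N1, N4, C11, N3 and back to C10. N1 and N4 are neighbours, while N3 stands between C10 and C11. Each of the three ring carbons carries one hydrogen. Its partner is `C/[CH:8]=[CH:7]/SC`, an open-chain alkene whose double bond joins C7 and C8. C7 bears a methylsulfanyl group and C8 a methyl group, trans to each other as drawn, and each of these two carbons also carries one hydrogen. C9 and C11 stand opposite each other in the ring. The sulfur-bearing C7 bonds to C11, and the methyl-bearing C8 bonds to C9. On the right stands `CS[C@@H:7]1[C@@H:11]2[N:3]=[CH:10][C@@H:9]([N:1]=[N:4]2)[C@H:8]1C`, a bicycle with C9 and C11 as bridgeheads, joined by three two-atom bridges: N1 and N4, C10 and N3, C7 and C8. C8-C7 drops to a single bond. N1-N4 rises to a double bond, and C10-N3 rises to a double bond. C9-N1, N4-C11, C10-C9 and C11-N3 each drops to a single bond.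

The energies are electronic, in the gas phase; both levels are run on one set of geometries, from B3LYP-D3(BJ)/def2-SVP; by reaction energy is meant the difference between the separate, relaxed molecules of the two sides. For this step the calculation gives a reaction energy of -13.3 kcal/mol at B3LYP-D3(BJ)/def2-SVP and of -16.5 kcal/mol at ωB97M-V/def2-TZVP: the reaction energy shifts by -3.2 kcal/mol. In this class, with 586 steps counted, the shift has its median at -3.8 kcal/mol; -5.1 kcal/mol to -2.7 kcal/mol holds eight of ten; among those counted, this step lies inside that span. For a further step in this class, the class's rule gives its reaction energy at ωB97M-V/def2-TZVP as the one at B3LYP-D3(BJ)/def2-SVP less 3.8 kcal/mol, give or take 1.3 kcal/mol, as far as that span reaches from the median; what the margin covers is the shift's spread among the counted steps, not the error of either level. On this step: -13.3 kcal/mol less 3.8 kcal/mol gives -17.1 kcal/mol; at ωB97M-V/def2-TZVP the calculation gives -16.5 kcal/mol, 0.6 kcal/mol away, inside the margin.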